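In `O=[C:7]1[C@@H:9]2[CH:4]=[CH:11][C@H:10]([O:8]1)[C:5](c1ccccn1)=[CH:2]2>>O=[C:7]=[O:8].c1ccc(-[c:5]2[cH:10][cH:11][cH:4][cH:9][cH:2]2)nc1` the bonds to be broken are C9-C7 and C10-O8, and the bonds to be made are second bonds between atoms already joined.

The step drawn here, read from left to right, is a retro-Diels-Alder loss of carbon dioxide from the bicyclic adduct of a 2-pyrone and an alkyne.

The left side is one molecule, `O=[C:7]1[O:8][C@H:10]2[CH:11]=[CH:4][C@@H:9]1[CH:2]=[C:5]2c1ccccn1`, a cage with C9 and C10 as its two bridgehead carbons and three bridges of two atoms between them. One of those bridges is a cyclic ester: the carbonyl carbon C7 is bonded to C9, and the ester oxygen O8 is bonded to C10. The right side is two molecules: carbon dioxide, `O=[C:7]=[O:8]`, and `[cH:4]1[cH:11][cH:10][c:5](-c2ccccn2)[cH:2][cH:9]1`, a pyridine carrying a phenyl ring on the carbon next to its nitrogen. Once C9-C7 and C10-O8 are broken, C7 and O8 make up the carbon dioxide, and C7-O8 rises to a double bond. The carbons C9, C4, C11, C10, C5 and C2 are a six-membered ring on the left, and on the right they are the phenyl ring. That ring has two drawn double bonds on the left, C4-C11 and C2-C5, and both end up as bonds of the benzene ring. C9-C4, C9-C2, C11-C10 and C10-C5 are drawn single on the left and gain double-bond character. C9 and C10 are stereocentres on the left, each carrying one hydrogen, and on the right neither is a stereocentre. The pyridine ring stands on C5, one atom along from C10, and C2, the atom in the same place beside C9, carries a hydrogen.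

Everything here is at B3LYP-D3(BJ)/def2-SVP in the gas phase, the geometries and harmonic frequencies too; both reaction energies are differences between the separate, relaxed molecules of the two sides, product side less reactant side; throughout this class one molecule becomes two; free energies are for ideal gases at 298.15 K, each species at 1 atm.

In electronic energy the reaction energy is -46.5 kcal/mol, in free energy -60.2 kcal/mol: this step's correction comes to -13.7 kcal/mol.

The entropy term alone comes to -12.8 kcal/mol: two molecules move and turn freely where one did, and what was vibration is now free motion; the remaining -0.9 kcal/mol of the correction comes from zero-point energy and thermal enthalpy.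

Whatever the class, over 8,144 computed steps in which one molecule becomes two, the largest with 24 non-hydrogen atoms, -15.1 kcal/mol is the median correction, and from -17.1 kcal/mol to -13.3 kcal/mol lie four in five; for a step whose class is not counted, that gives: electronic reaction energy less 15.1 kcal/mol, margin 2.0 kcal/mol. That margin comes from the steps counted, most of which lose a small molecule, and does not hold for every class: many steps that split a molecule take off about 18 kcal/mol.

Counting this class alone, 367 steps give a median correction of -13.5 kcal/mol, four in five between -14.4 kcal/mol and -12.9 kcal/mol; this step lies inside that range.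

To estimate the reaction energy in free energy of a further step of this class, take 13.5 kcal/mol off its electronic reaction energy and allow 0.9 kcal/mol, that range's farthest reach from its median; what the margin covers is the correction's spread, not the error of a reaction energy.

On this step, by the count of molecules alone, -46.5 kcal/mol less 15.1 kcal/mol gives -61.6 kcal/mol, 1.4 kcal/mol from the computed -60.2 kcal/mol: inside the count's margin of 2.0 kcal/mol.

The class's rule, worked likewise: -46.5 kcal/mol less 13.5 kcal/mol gives -60.0 kcal/mol, 0.2 kcal/mol from the computed -60.2 kcal/mol, inside the class's margin of 0.9 kcal/mol; of the two the class's rule lands nearer.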